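`COC[C:4]1([C:5](=O)[N:7]=[N+:6]=[N-:3])CC1>>COC[C:4]1([N:7]=[C:5]=O)CC1.[N:6]#[N:3]`

`CCC[C:4]1([C:5](=O)[N:7]=[N+:6]=[N-:3])CC1>>CCC[C:4]1([N:7]=[C:5]=O)CC1.[N:6]#[N:3]`

Read from left to right, both reactions drawn here are of one class: each is a Curtius rearrangement.

The methoxymethyl member and the propyl member share everything around the reacting atoms: each starts from an acyl azide built on a three-membered carbon ring. Keep the labels straight. C4 is the ring carbon that holds the acyl carbon C5, C5 holds the carbonyl oxygen and N7, and the azide chain runs N7, N6, N3. C4 also holds one substituent outside the ring, and that's the part to watch.

Bond changes, the same in both members: C4-C5 breaks, N7-N6 breaks and C4-N7 forms. C5-N7 rises to a double bond. N6-N3 ends up as the triple bond of dinitrogen, which leaves as one product. The other product is an isocyanate, with the chain C4, N7, C5 and oxygen, and its ring is intact.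

The one change between the two reactions is that substituent on C4: a methoxymethyl group in the methoxymethyl member, a propyl group in the propyl member. It's attached directly to a reacting atom, the carbon that swaps its partner from C5 to N7.

At 1.0 kcal/mol or less a gap counts as too close to call; the two barriers have the same kind of zero: the reactant at its lowest located minimum; every barrier below is computed at B3LYP-D3(BJ)/def2-SVP in the gas phase; one set of geometries, from B3LYP-D3(BJ)/def2-SVP, serves both kinds of energy, and the harmonic frequencies come from there too; a free energy here means 298.15 K and an ideal gas at 1 atm for every molecule.

The methoxymethyl member's barrier stands at 41.2 kcal/mol and the propyl member's at 39.2 kcal/mol in electronic energy; between the two lies a gap of 2.0 kcal/mol, the propyl member being the lower.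

The barriers in free energy are 37.4 kcal/mol for the methoxymethyl member and 35.0 kcal/mol for the propyl member; the propyl member's is the lower by 2.4 kcal/mol.

The methoxymethyl member's barrier moves by -3.8 kcal/mol from electronic energy to free energy, the propyl member's by -4.2 kcal/mol; with its sign, as the propyl member's barrier less the methoxymethyl member's, the gap reads -2.0 kcal/mol and then -2.4 kcal/mol: a move of 0.4 kcal/mol.

Among 297 counted pairs that 203 reactions of the class form, a single barrier moves by a median of 3.7 kcal/mol, the gap of a pair by a median of 0.4 kcal/mol, signs left aside; eight of ten gaps stay within 0.6 kcal/mol; 146 of the pairs have a gap that is called in electronic energy: in free energy the order is kept in 126 of these, turned round in none and too close to call in 20; the count takes in this pair too.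

When a further pair of the class is taken up, carry the gap over from electronic energy to free energy unchanged and allow 0.6 kcal/mol, which covers eight cases of ten; a barrier by itself moves by 3.7 kcal/mol in the median, at least twice as far as a gap (0.4 kcal/mol); none of these numbers says how accurate the harmonic treatment is.

Worked on this pair: a move of 0.4 kcal/mol, within the allowance of 0.6 kcal/mol; and the order stands: the lower barrier is the propyl member's in electronic energy and in free energy.

How often such an estimate holds was counted on some computed cases of the class; for further cases it may hold less often.

Outside that comparison, on the same geometries, the more reliable ωB97M-V/def2-TZVP gives electronic barriers of 32.3 kcal/mol for the methoxymethyl member and 30.7 kcal/mol for the propyl member.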